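`O=C(C(F)(F)F)[C:9]1=C[CH:10]=[CH:5][CH2:7][CH2:8]1.O=C1OC(=O)[CH:1]=[CH:3]1`

What actually happens in this step, and how much does its barrier depend on the method behind it?

Two bonds have to be made, H7-C3 and H8-C1, and two have to be broken, H7-C7 and C8-H8, in this reaction: `O=C(C(F)(F)F)[C:9]1=C[CH:10]=[CH:5][CH2:7][CH2:8]1.O=C1OC(=O)[CH:1]=[CH:3]1>>O=C(C(F)(F)F)[c:9]1c[cH:10][cH:5][cH:7][cH:8]1.O=C1OC(=O)[CH2:1][CH2:3]1`. The step drawn here, read from left to right, is a transfer of two hydrogens from a dihydroarene to an alkene, drawn as one step.

The dihydroarene, `O=C([C:9]1=C[CH:10]=[CH:5][CH2:7][CH2:8]1)C(F)(F)F`, is a six-membered carbon ring. Go round it from C9, which carries the trifluoroacetyl group. C9 is double-bonded to an unlabelled ring carbon, and that carbon is bonded to C10. C10 and C5 are joined by a double bond, C5 is bonded to C7, C7 to C8, and C8 to C9. C7 and C8 are the two saturated ring carbons, each a methylene: H7 is one of the two hydrogens on C7, and H8 is one of the two on C8.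

The alkene, `O=C1[CH:3]=[CH:1]C(=O)O1`, is a five-membered cyclic anhydride. C1 and C3 are the two carbons of its double bond. Each bears one hydrogen and is bonded to a carbonyl carbon, and the two carbonyl groups are linked through the ring oxygen.

H7 leaves C7 for C3, and H8 leaves C8 for C1, so two neighbouring carbons of one ring each give up a hydrogen and two neighbouring carbons of the other each receive one. C3-C1 drops to a single bond. C7-C8, C7-C5 and C8-C9 gain double-bond character, and C10-C5, a double bond in the drawing, becomes a bond of the new benzene ring. That ring, in `O=C([c:9]1c[cH:10][cH:5][cH:7][cH:8]1)C(F)(F)F`, still carries the trifluoroacetyl group on C9, while the anhydride `O=C1[CH2:3][CH2:1]C(=O)O1` now has a methylene at both C1 and C3.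

Barriers from the separated molecules, in electronic energy, in the gas phase, on geometries optimised at B3LYP-D3(BJ)/def2-SVP. At M06-2X/def2-TZVP this step's barrier is 30.6 kcal/mol, at ωB97M-V/def2-TZVP 31.5 kcal/mol: a move by +0.9 kcal/mol. The 33 steps of its class computed alike show +1.3 kcal/mol in the median for that change, eight of ten between +0.9 kcal/mol and +1.7 kcal/mol: this step lies at the lower edge of that span. Add the class's median to a barrier at M06-2X/def2-TZVP: in eight of ten or more of these steps the sum lay within 0.4 kcal/mol of the barrier at ωB97M-V/def2-TZVP; on a next step of the class allow for as much. On this step itself 30.6 kcal/mol with the median added gives 31.9 kcal/mol, 0.4 kcal/mol from the 31.5 kcal/mol at ωB97M-V/def2-TZVP: within that allowance; without the median added the miss is 0.9 kcal/mol; this step is one of the 33 steps counted.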